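Read from the drawing, the reaction `O=[S:10]1(=O)[CH2:9][CH:5]=[CH:1][C:6](C2CCC2)=[CH:8][CH2:2]1>>O=[S:10]=O.C1CC(/[C:6](=[CH:1]/[CH:5]=[CH2:9])[CH:8]=[CH2:2])C1` starts from a sulfur, S10, that bears two oxygens and stands between two methylene carbons, C9 and C2. The ring of `O=[S:10]1(=O)[CH2:9][CH:5]=[CH:1][C:6](C2CCC2)=[CH:8][CH2:2]1` has seven members. C9 is attached to C5, and C2 is attached to C8; C5 and C8 each carry one hydrogen and belong to the two ring double bonds, C5 to C1 and C6 to C8. The cyclobutyl group sits on C6, one atom removed from C2 by way of C8. The step drawn here, read from left to right, is a cheletropic loss of sulfur dioxide from a 2,7-dihydrothiepine 1,1-dioxide to a hexa-1,3,5-triene whose middle double bond is cis along the chain.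

C9-S10 and C2-S10 break in the same step. In the drawing C9-C5, C1-C6 and C8-C2 each rise to a double bond, while C5-C1 and C6-C8 each drop to a single bond.

The forecaster reasoned that two fairly strong carbon-sulfur bonds would have to stretch in one concerted event against pi bonding only partly developed. It reasoned that a seven-membered sulfone should be more reluctant than a five-membered one because the geometry for the concerted path would be less favourable. The forecaster inferred its barrier from these two considerations. For the overall change, the forecaster expected a downhill reaction because of the strong double bonds in sulfur dioxide and the conjugation gained.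

How high is the climb to the saddle point? What follows is electronic energy at ωB97M-V/def2-TZVP on geometries from B3LYP-D3(BJ)/def2-SVP in the gas phase wherever nothing else is named, with each barrier counted from the reactant at its lowest located minimum. The calculation arrives at a barrier in electronic energy above the reactant at its lowest located minimum at ωB97M-V/def2-TZVP//B3LYP-D3(BJ)/def2-SVP in the gas phase that comes to 38.6 kcal/mol. The blind forecast of 35.0 kcal/mol for the barrier in electronic energy above the reactant at its lowest located minimum at ωB97M-V/def2-TZVP//B3LYP-D3(BJ)/def2-SVP in the gas phase lies 3.6 kcal/mol under the calculated value.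

The same geometries can be carried through other methods, and the value then depends on the method chosen. The barrier in electronic energy above the reactant at its lowest located minimum in the gas phase, always with the saddle point and the minima on both sides as optimised at B3LYP-D3(BJ)/def2-SVP, comes to 21.4 kcal/mol at B3LYP-D3(BJ)/def2-SVP, 33.6 kcal/mol at M06-2X/6-31G(d), 32.0 kcal/mol at ωB97X-D/def2-SVP, 37.2 kcal/mol at ωB97X-D/def2-TZVP and 38.6 kcal/mol at ωB97M-V/def2-TZVP. Three comparisons with the method of the geometry can be drawn from these values. For the first, set against B3LYP-D3(BJ)/def2-SVP, M06-2X/6-31G(d)//B3LYP-D3(BJ)/def2-SVP raises the barrier, counted from the reactant at its lowest located minimum, by 12.2 kcal/mol, both in electronic energy in the gas phase. For the second, set against B3LYP-D3(BJ)/def2-SVP, ωB97X-D/def2-SVP//B3LYP-D3(BJ)/def2-SVP raises the barrier, counted from the reactant at its lowest located minimum, by 10.6 kcal/mol, both in electronic energy in the gas phase. For the third, set against B3LYP-D3(BJ)/def2-SVP, ωB97X-D/def2-TZVP//B3LYP-D3(BJ)/def2-SVP raises the barrier, counted from the reactant at its lowest located minimum, by 15.8 kcal/mol, both in electronic energy in the gas phase.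

The step leads to sulfur dioxide, `O=S=O`, and the triene `C=C/C=C(\C=C)C1CCC1`. The path carries a 21.4 kcal/mol reaction energy in electronic energy between the minima at the two ends of the path at ωB97M-V/def2-TZVP//B3LYP-D3(BJ)/def2-SVP in the gas phase. The method of the geometry returns a 9.1 kcal/mol reaction energy in electronic energy between the minima at the two ends of the path at B3LYP-D3(BJ)/def2-SVP in the gas phase. The calculation also yields a 21.6 kcal/mol reaction energy in electronic energy between the separate, relaxed molecules of the two sides at ωB97M-V/def2-TZVP//B3LYP-D3(BJ)/def2-SVP in the gas phase. The blind forecast of -9.0 kcal/mol for the reaction energy in electronic energy between the separate, relaxed molecules of the two sides at ωB97M-V/def2-TZVP//B3LYP-D3(BJ)/def2-SVP in the gas phase lies 30.6 kcal/mol under the calculated value.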